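Question: for the reaction `[CH3:6][O:1][NH2:8].[H]/[N:2]=[CH:7]\C>>[O:1]=[CH2:6].C[CH:7]([NH2:2])[NH2:8]`, how high is the barrier, how long are the changing bonds at the transition state, and what kind of transition state is it?

The forecaster could see the structures, the bonds that change, the level and the medium; it could see no number of the calculation. The structures show N8 carrying two hydrogens and bonded to O1, while O1 is bonded to the methyl carbon C6, which bears H6. On the other molecule, C7 carries a methyl group and is double-bonded to N2. Partner A is `[H]/[N:2]=[CH:7]\C`, which bears N2 and C7, and partner B is `[CH3:6][O:1][NH2:8]`, which bears O1, H6, C6 and N8.

Two bonds form, N8-C7 and H6-N2, and two break, C6-H6 and N8-O1. C7-N2 drops to a single bond and C6-O1 rises to a double bond. The reacting atoms H6, C6, O1, N8, C7 and N2 form a ring of six atoms at the transition state.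

The forecaster reasoned that trading the weak nitrogen-oxygen bond for a carbon-oxygen double bond should make the step favourable. It mistakenly reasoned that H6 would have to leave an unactivated methyl carbon with nothing on that group to ease its loss; in fact that carbon bears O1, whose lone pair weakens the neighbouring carbon-hydrogen bonds. On that mistaken premise, the forecaster argued that breaking so strong a carbon-hydrogen bond with no stabilisation of charge should govern the barrier despite the energy released. The forecaster inferred its figure for the barrier from that cost. The forecaster pictured H6 roughly midway between C6 and N2. C6-H6 should be stretched at the transition state, and H6-N2 should be somewhat longer than its final length. The forecaster concluded that a step both exothermic and bound to break a strong bond should have a central transition state.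

The answer begins with the energy. Barriers are counted from the complex of the two partners; unless something else is named they are given in electronic energy, in the gas phase, at B3LYP-D3(BJ)/def2-SVP. The climb for this step comes out as a barrier in electronic energy above the complex of the two partners at B3LYP-D3(BJ)/def2-SVP in the gas phase that comes to 54.7 kcal/mol. The blind forecast of 38.0 kcal/mol for the barrier in electronic energy above the complex of the two partners at B3LYP-D3(BJ)/def2-SVP in the gas phase was 16.7 kcal/mol too low. Between the two ends of the path, the calculation places a reaction energy in electronic energy between the minima at the two ends of the path at B3LYP-D3(BJ)/def2-SVP in the gas phase that comes to -41.4 kcal/mol.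

The next question is what reshaping each partner costs. The electronic distortion energy of partner B at B3LYP-D3(BJ)/def2-SVP in the gas phase, 23.6 kcal/mol, is smaller than that of partner A, 26.4 kcal/mol. Once both are distorted, the computed structures have an electronic interaction energy of 0.2 kcal/mol between the two distorted partners at the transition state at B3LYP-D3(BJ)/def2-SVP in the gas phase.

The frontier orbitals come next. Partner A has the HOMO of partner A at -7.1 eV and the LUMO of partner A at 0.0 eV. Partner B has the HOMO of partner B at -6.9 eV and the LUMO of partner B at 1.5 eV. Between the two possible pairings, the gap from the HOMO of partner A to the LUMO of partner B, 8.6 eV, is larger than the gap from the HOMO of partner B to the LUMO of partner A, 6.9 eV.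

Now the geometry of the ring, beginning with the hydrogen in transit. Its bond to the methyl carbon has C6-H6 at 1.10 Å at the reactant end of the path and C6-H6 at 1.24 Å at the transition state. The forecast of 1.32 Å for C6-H6 was 0.08 Å too long, which counts as a hit.

On the receiving side, the optimised structures have H6-N2 at 1.02 Å at the product end of the path and, on the way there, H6-N2 at 1.50 Å at the transition state. The forecast of 1.38 Å for H6-N2 was 0.12 Å too short.

The two bonds at N8 complete the ring. The new bond to C7 stands at N8-C7 at 1.59 Å, with N8-C7 at 1.47 Å at the product end of the path to come. The bond to O1 has N8-O1 at 1.43 Å at the reactant end of the path and N8-O1 at 1.67 Å at the transition state.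

The last question is how far each bond has travelled at the saddle point. The charges are IAO charges and the bond orders are of Wiberg's kind, in the IAO basis. The two bonds that change order show a bond order of 1.22 for C7-N2 at the transition state and a bond order of 1.11 for C6-O1. Around N8, N8-C7 has made 77% of its change in bond order, and N8-O1 has made 28% of its change in bond order. Around the hydrogen, C6-H6 has made 35% of its change in bond order, and H6-N2 has made 34% of its change in bond order. On average the four forming and breaking bonds stand at 43% of their change in bond order, and the structure has a synchronicity of 0.74 at the transition state. The blind forecast that the transition state would be central holds: this is a central transition state. On the same geometries the more reliable ωB97M-V/def2-TZVP puts this step's barrier about 10 kcal/mol higher than B3LYP-D3(BJ)/def2-SVP does, which would make it about 65 kcal/mol.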